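Looking at the two drawings on the board, the forecaster thought at once of a ring closure in which both ends of the three-nitrogen unit bond to the two carbons of the triple bond in a single event. Let us keep the names straight before we follow it: partner A is `N#CC[N:7]=[N+:8]=[N-:9]`, which bears N7, N8 and N9, and partner B is `C[C:4]#[C:1]C#N`, which bears C1 and C4. Reading the structures, N7 carries the cyanomethyl group and N9 is the free end of the nitrogen chain. On the other molecule C1 bears the cyano group directly and C4 bears the methyl group. N7-C1 forms and N9-C4 forms, and the product `Cc1nnn(CC#N)c1C#N` has a five-membered ring.

Now the reasoning. The forecaster reasoned that the cyanomethyl group would pull electron density out of the nitrogen chain and make it somewhat poorer as a nucleophile. It reasoned that the cyano group on the triple bond would polarise it, so that C4 should be the more electrophilic carbon. The forecaster mistook the free terminal nitrogen for the more nucleophilic end, which in an azide is the substituted nitrogen (here N7), and so it expected a good electronic pairing at N9-C4. From that pairing it expected N9-C4 to be the shorter of the two contacts at the saddle point, with N7-C1 expected to be somewhat longer. On the barrier, the forecaster argued that the cyano group should help. It also argued that bringing two neutral molecules into one in the gas phase should cost entropy, and that this cost should keep the free-energy barrier from being small. Finally, the forecaster judged that both contacts would still be long compared with their final values, and that the triple bond would not yet have bent much toward the ring. With a ring formation expected to release much free energy, it concluded that the transition state should come early.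

We turn to the optimised saddle point and begin with geometry. On the cyano-bearing carbon we find N7-C1 measuring 2.20 Å at the transition state, and the forecast of 2.30 Å for N7-C1 was 0.10 Å too long, which counts as a hit. At the methyl-bearing carbon the structure has N9-C4 measuring 2.12 Å. The forecast of 2.15 Å for N9-C4 was 0.03 Å too long, which counts as a hit. For scale, the finished ring shows N7-C1 measuring 1.37 Å at the product end of the path and N9-C4 measuring 1.36 Å.

How far along are the bonds themselves? A word on definitions: by bond order is meant the Wiberg bond order in the IAO basis, by charge the IAO charge, at B3LYP-D3(BJ)/def2-SVP. With that settled, N7-C1 has made 21% of its change in bond order at the transition state, and N9-C4 has made 24% of its change in bond order. The old multiple bonds are still there to see, with an N8-N9 bond order of 2.13 and a C1-C4 bond order of 2.33. As to where the saddle point lies on the path, the blind forecast that the transition state would be early holds: the transition state is early.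

That leaves the energies, and we fix our convention once: barriers are counted from the separated molecules; unless something else is named they are given in free energy (harmonic, 1 M), in the gas phase, at ωB97M-V/def2-TZVP//B3LYP-D3(BJ)/def2-SVP. What does it cost to bring each molecule into shape? Bending the nitrogen chain takes 19.7 kcal/mol of electronic energy to distort partner A into its transition-state shape at B3LYP-D3(BJ)/def2-SVP in the gas phase. The triple bond needs 10.0 kcal/mol of electronic energy to distort partner B into its transition-state shape at B3LYP-D3(BJ)/def2-SVP in the gas phase. Against these two costs stands an electronic interaction energy of -16.0 kcal/mol between the two distorted partners at the transition state at B3LYP-D3(BJ)/def2-SVP in the gas phase. The result in that bookkeeping is a barrier of 13.8 kcal/mol in electronic energy above the separated molecules at B3LYP-D3(BJ)/def2-SVP in the gas phase. For the whole step, the calculation yields a reaction energy in free energy (harmonic, 1 M) between the separate, relaxed molecules of the two sides at ωB97M-V/def2-TZVP//B3LYP-D3(BJ)/def2-SVP in the gas phase that comes to -54.9 kcal/mol. The climb we really care about comes out as a barrier of 29.1 kcal/mol in free energy (harmonic, 1 M) above the separated molecules at ωB97M-V/def2-TZVP//B3LYP-D3(BJ)/def2-SVP in the gas phase. On that height, the blind forecast of 25.0 kcal/mol for the barrier in free energy (harmonic, 1 M) above the separated molecules at ωB97M-V/def2-TZVP//B3LYP-D3(BJ)/def2-SVP in the gas phase was 4.1 kcal/mol too low.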